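Notes to self on the rearrangement of `CO[C:1](=[CH2:6])[O:5][CH2:3]/[CH:7]=[CH:2]/C(C)=O` into `CO[C:1]([CH2:6][C@H:2](C(C)=O)[CH:7]=[CH2:3])=[O:5]`.

Start with what the drawing shows. C1 carries a methoxy group, a double bond to the methylene C6, and a single bond to O5. O5 is joined to the methylene C3, C3 to C7, and C7 has a trans double bond to C2. C2 bears the acetyl group. Going along the chain C6, C1, O5, C3, C7, C2 gives six atoms, with a double bond at each end of the chain.

In the product, C6 is bonded to C2, and O5 and C3 are no longer joined. So C6-C2 forms and O5-C3 breaks in the same step. The other four bonds switch: C1-O5 rises to a double bond, giving the carbonyl of a methyl ester, and C3-C7 rises to a double bond, giving a vinyl group. C6-C1 drops to a single bond, and C7-C2 drops to a single bond. C2 ends as a stereocentre holding the acetyl group, the vinyl group, a hydrogen and the C6 methylene.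

At the saddle point the reacting atoms form a ring of six atoms, in a chair shape. The saddle point and the minima were optimised at B3LYP-D3(BJ)/def2-SVP; every other level here is a single point on those structures.

Questions to keep open. How high is the barrier at the level of the optimisation? What do the two other levels give for it, and which way does each shift go? What does each give for the reaction energy?

Convention for the energies: barriers are counted from the reactant at its lowest located minimum; unless something else is named they are given in electronic energy, in the gas phase, at B3LYP-D3(BJ)/def2-SVP.

For the climb to the chair saddle point the calculation finds a barrier in electronic energy above the reactant at its lowest located minimum at B3LYP-D3(BJ)/def2-SVP in the gas phase that comes to 20.4 kcal/mol. Across the step it yields a -33.3 kcal/mol reaction energy in electronic energy between the separate, relaxed molecules of the two sides at B3LYP-D3(BJ)/def2-SVP in the gas phase.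

Next level in the set. Here the same step has a barrier in electronic energy above the reactant at its lowest located minimum at M06-2X/6-311+G(d,p)//B3LYP-D3(BJ)/def2-SVP in the gas phase that comes to 25.8 kcal/mol. As for the shift, set against B3LYP-D3(BJ)/def2-SVP, M06-2X/6-311+G(d,p)//B3LYP-D3(BJ)/def2-SVP raises the barrier, counted from the reactant at its lowest located minimum, by 5.3 kcal/mol, both in electronic energy in the gas phase. The two sides are separated by a -34.6 kcal/mol reaction energy in electronic energy between the separate, relaxed molecules of the two sides at M06-2X/6-311+G(d,p)//B3LYP-D3(BJ)/def2-SVP in the gas phase.

Third level. The computed result is a barrier in electronic energy above the reactant at its lowest located minimum at ωB97X-D/def2-TZVP//B3LYP-D3(BJ)/def2-SVP in the gas phase that comes to 25.9 kcal/mol. Going with it is a -35.6 kcal/mol reaction energy in electronic energy between the separate, relaxed molecules of the two sides at ωB97X-D/def2-TZVP//B3LYP-D3(BJ)/def2-SVP in the gas phase. For the shift, set against B3LYP-D3(BJ)/def2-SVP, ωB97X-D/def2-TZVP//B3LYP-D3(BJ)/def2-SVP raises the barrier, counted from the reactant at its lowest located minimum, by 5.5 kcal/mol, both in electronic energy in the gas phase.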